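Which bonds are new and which are gone in `CO[CH:6]=[C:2]=O.CC(C(C)C)=[C:3]=[O:9]>>CO[C@H:6]1[C:2](=O)[O:9]/[C:3]1=C(/C)C(C)C`? On the left, `CO[CH:6]=[C:2]=O` carries a methoxy group and a hydrogen on C6, and C6 is doubly bonded to C2, the central carbon of this ketene, which also bears a doubly bonded oxygen. In `CC(C(C)C)=[C:3]=[O:9]`, C3 is the central ketene carbon: it is doubly bonded to O9 on one side and, on the other, to a carbon bearing a methyl group and an isopropyl group. The right side is `CO[C@H:6]1[C:2](=O)[O:9]/[C:3]1=C(/C)C(C)C`. As drawn, from left to right, this step is a [2+2] cycloaddition of two ketenes to a 4-alkylidene beta-lactone (the diketene type). The product contains a four-membered ring of three carbons and one oxygen. The new bond C6-C3 links the carbon bearing the methoxy group to the central carbon of the other ketene. The new bond C2-O9 links the central carbon of the methoxy-bearing ketene to the oxygen of the other. C6-C2 drops to a single bond, and C3-O9 drops to a single bond. C2 carries a carbonyl oxygen outside the ring, so C2 and O9 make up the ring ester. The double bond at C3 lies outside the ring. C6 is a stereocentre in the drawing, with hydrogen, the methoxy oxygen, C2 and C3 as its neighbours. One set of geometries, optimised at B3LYP-D3(BJ)/def2-SVP, serves both levels; each reaction energy is taken between the separate, relaxed molecules of the two sides; the energies are electronic, in the gas phase. The reaction energy of this step is -39.9 kcal/mol at M06-2X/def2-TZVP, -41.8 kcal/mol at ωB97M-V/def2-TZVP: a shift of -1.9 kcal/mol. For this class (134 counted steps), shifts run from -2.5 kcal/mol to -1.3 kcal/mol in eight cases of ten, with a median of -1.9 kcal/mol; this step, one of those counted, lies inside that span. On a further step of the class, the estimate of the reaction energy at ωB97M-V/def2-TZVP is the value at M06-2X/def2-TZVP less 1.9 kcal/mol, usually to within 0.6 kcal/mol (how far the span above reaches from its median); the margin is on the shift between the two levels alone, not on how accurate either level is. Worked on this step, -39.9 kcal/mol less 1.9 kcal/mol makes -41.8 kcal/mol: the value at ωB97M-V/def2-TZVP, to the tenth.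

How often such an estimate holds was counted on some computed cases of the class; for further cases it may hold less often.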